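In `ClC=[C:7]=[O:5].CC(C)[CH:9]=[C:2]=O>>CC(C)[C@@H:9]1/[C:7](=C\Cl)[O:5][C:2]1=O`, two bonds have to form, C9-C7 and C2-O5. C9-C2 drops to a single bond, and C7-O5 drops to a single bond. As drawn, from left to right, this step is a [2+2] cycloaddition of two ketenes to a 4-alkylidene beta-lactone (the diketene type). Read off the product, C9, C7, O5 and C2 make a ring of four atoms. C9 keeps its isopropyl group and its hydrogen, C2 keeps its oxygen as a carbonyl group, and C7 ends with a double bond to the carbon that bears the chlorine.

A careful reader asks where the structures come from. The saddle point and the minima on both sides were optimised at B3LYP-D3(BJ)/def2-SVP in gas phase. Every other level named here is a single point on those geometries. Three questions are open. How high is the saddle point? What is the reaction energy? And how far do these two numbers differ from level to level?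

A number needs its terms stated, and here they are: unless something else is named, an energy here is an electronic energy at B3LYP-D3(BJ)/def2-SVP in the gas phase, and a barrier is counted from the separated molecules. For the climb to the saddle point, the calculation has an 11.2 kcal/mol barrier in electronic energy above the separated molecules at B3LYP-D3(BJ)/def2-SVP in the gas phase. What of the product side? It comes out with a reaction energy in electronic energy between the separate, relaxed molecules of the two sides at B3LYP-D3(BJ)/def2-SVP in the gas phase that comes to -38.1 kcal/mol.

Now the structures stay fixed while the basis set changes and the functional stays. What does the saddle point cost with the next basis set? The answer is a 10.8 kcal/mol barrier in electronic energy above the separated molecules at B3LYP-D3(BJ)/6-31G(d)//B3LYP-D3(BJ)/def2-SVP in the gas phase. The product side has a reaction energy in electronic energy between the separate, relaxed molecules of the two sides at B3LYP-D3(BJ)/6-31G(d)//B3LYP-D3(BJ)/def2-SVP in the gas phase that comes to -39.3 kcal/mol. How far has the barrier moved from the starting figure? Set against B3LYP-D3(BJ)/def2-SVP, B3LYP-D3(BJ)/6-31G(d)//B3LYP-D3(BJ)/def2-SVP moves the barrier, counted from the separated molecules, by 0.4 kcal/mol, which counts as about the same, both in electronic energy in the gas phase.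

One case settles nothing for the next, so a further basis set has to be asked about on its own. For the saddle point, the calculation now has a 14.0 kcal/mol barrier in electronic energy above the separated molecules at B3LYP-D3(BJ)/def2-TZVP//B3LYP-D3(BJ)/def2-SVP in the gas phase. On the product side stands a reaction energy in electronic energy between the separate, relaxed molecules of the two sides at B3LYP-D3(BJ)/def2-TZVP//B3LYP-D3(BJ)/def2-SVP in the gas phase that comes to -31.1 kcal/mol. And the shift? Set against B3LYP-D3(BJ)/def2-SVP, B3LYP-D3(BJ)/def2-TZVP//B3LYP-D3(BJ)/def2-SVP raises the barrier, counted from the separated molecules, by 2.8 kcal/mol, both in electronic energy in the gas phase.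

Next the basis set is that of the optimisation, and the functional alone is replaced. What is the barrier now? This single point brings a 12.6 kcal/mol barrier in electronic energy above the separated molecules at ωB97X-D/def2-SVP//B3LYP-D3(BJ)/def2-SVP in the gas phase. For the two sides of the reaction it brings a reaction energy in electronic energy between the separate, relaxed molecules of the two sides at ωB97X-D/def2-SVP//B3LYP-D3(BJ)/def2-SVP in the gas phase that comes to -43.3 kcal/mol. The shift has to be read as well: set against B3LYP-D3(BJ)/def2-SVP, ωB97X-D/def2-SVP//B3LYP-D3(BJ)/def2-SVP raises the barrier, counted from the separated molecules, by 1.5 kcal/mol, both in electronic energy in the gas phase.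

One level remains, and it replaces both the functional and the basis set of the optimisation. Its figure for the saddle point is a 13.9 kcal/mol barrier in electronic energy above the separated molecules at ωB97X-D/6-311+G(d,p)//B3LYP-D3(BJ)/def2-SVP in the gas phase. Its figure for the reaction is a reaction energy in electronic energy between the separate, relaxed molecules of the two sides at ωB97X-D/6-311+G(d,p)//B3LYP-D3(BJ)/def2-SVP in the gas phase that comes to -37.3 kcal/mol. The last question is the shift once more: set against B3LYP-D3(BJ)/def2-SVP, ωB97X-D/6-311+G(d,p)//B3LYP-D3(BJ)/def2-SVP raises the barrier, counted from the separated molecules, by 2.7 kcal/mol, both in electronic energy in the gas phase.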